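Which bonds have to be made and broken in `COC(=O)N[C:6](COC/[CH:4]=[CH:9]/[CH:2]=[CH2:7])=[CH2:8]>>COC(=O)N[C@:6]12COC[C@@H:4]1[CH:9]=[CH:2][CH2:7][CH2:8]2`, and what barrier does the calculation give this step?

The step drawn here, read from left to right, is an intramolecular Diels-Alder reaction.

Two new bonds have to be made: C7-C8 and C4-C6. Neither exists in the reactant, which is an open chain. Three carbon-carbon double bonds of that chain are lost as double bonds. C7-C2 drops to a single bond. C9-C4 drops to a single bond. C8-C6 drops to a single bond. C2-C9, the single bond at the centre of the diene, rises to a double bond.

Now the atoms themselves. The diene runs C4, C9, C2, C7. C7 is its methylene end with two hydrogens, C2 and C9 carry one hydrogen each, and C4 carries one hydrogen and the tether. The alkene is C6 and C8. C8 is a methylene end with two hydrogens and no substituent. C6 carries no hydrogen: it bears the nitrogen of a methyl carbamate and the tether. That tether links C6 to C4 through three atoms: a methylene group, an ether oxygen and a further methylene group.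

The product is a fused bicycle. C4-C6 closes a five-membered ring containing the ether oxygen, and C7-C8 closes a six-membered carbon ring, C4, C9, C2, C7, C8 and C6, and the two rings share C4-C6. C6 is now a quaternary carbon bearing the carbamate nitrogen, C4 keeps its hydrogen, and both are stereocentres as drawn.

Geometries from B3LYP-D3(BJ)/def2-SVP; on them electronic energies in the gas phase, barriers from the reactant at its lowest located minimum. 21.5 kcal/mol at B3LYP-D3(BJ)/def2-SVP, 24.5 kcal/mol at B3LYP-D3(BJ)/def2-TZVP: this step's barrier moves by +3.0 kcal/mol between the two. In its class, 329 steps computed alike, the same change comes to +2.9 kcal/mol in the median and to between +1.6 kcal/mol and +4.2 kcal/mol in eight of ten: this step lies inside that span. A next step of this class computed alike: its barrier at B3LYP-D3(BJ)/def2-SVP plus the class's median, give or take 1.3 kcal/mol, is what to expect at B3LYP-D3(BJ)/def2-TZVP: it held in eight of ten or more of these steps. For this step the sum is 24.4 kcal/mol and the barrier at B3LYP-D3(BJ)/def2-TZVP 24.5 kcal/mol: 0.1 kcal/mol apart, within the allowance.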